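`N[CH:7](C[CH:3]=[O:6])[NH2:4]`

Question: how high is the barrier of the step below, and how far does that number differ from one level of theory to the next?

In the reactant, C7 carries two amino groups, one of them through N4, along with the hydrogen H7 and a methylene group. That methylene group links C7 to C3, the carbon of an aldehyde group, whose oxygen is O6. The step as drawn is `N[CH:7](C[CH:3]=[O:6])[NH2:4]>>[H]/[N:4]=[C:7](\N)C[CH2:3][OH:6]`. Reading across the arrow, C7 keeps its other amino group and its methylene group, and C3 ends up with a hydroxyl group through O6. H7 passes from C7 to C3, and H4 passes from N4 to O6. So C3-H7 and O6-H4 form, C7-H7 and N4-H4 break, C7-N4 rises to a double bond and C3-O6 drops to a single bond. At the saddle point these reacting atoms form a ring of six atoms.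

The saddle point and the minima on both sides were optimised at B3LYP-D3(BJ)/def2-SVP. Two further levels, M06-2X/def2-TZVP and ωB97M-V/def2-TZVP, are single points on those geometries. How high is the barrier at each level? What reaction energy does each give? And how far does each single point stand from the level of the geometries?

What follows is electronic energy at B3LYP-D3(BJ)/def2-SVP in the gas phase wherever nothing else is named, with each barrier counted from the minimum at the reactant end of the path. For the climb from the reactant to the saddle point, the calculation finds a barrier of 45.3 kcal/mol in electronic energy above the minimum at the reactant end of the path at B3LYP-D3(BJ)/def2-SVP in the gas phase. The first single point gives a barrier of 51.6 kcal/mol in electronic energy above the minimum at the reactant end of the path at M06-2X/def2-TZVP//B3LYP-D3(BJ)/def2-SVP in the gas phase. The second single point yields a barrier of 51.1 kcal/mol in electronic energy above the minimum at the reactant end of the path at ωB97M-V/def2-TZVP//B3LYP-D3(BJ)/def2-SVP in the gas phase.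

Now the two ends of the path. The optimised minima carry a reaction energy in electronic energy between the minima at the two ends of the path at B3LYP-D3(BJ)/def2-SVP in the gas phase that comes to -8.5 kcal/mol. The first single point on them comes out with a reaction energy in electronic energy between the minima at the two ends of the path at M06-2X/def2-TZVP//B3LYP-D3(BJ)/def2-SVP in the gas phase that comes to -8.0 kcal/mol. The second comes out with a reaction energy in electronic energy between the minima at the two ends of the path at ωB97M-V/def2-TZVP//B3LYP-D3(BJ)/def2-SVP in the gas phase that comes to -6.7 kcal/mol.

Now the shifts of the barrier against the level of the geometries. Set against B3LYP-D3(BJ)/def2-SVP, M06-2X/def2-TZVP//B3LYP-D3(BJ)/def2-SVP raises the barrier, counted from the minimum at the reactant end of the path, by 6.2 kcal/mol, both in electronic energy in the gas phase. In the same order, set against B3LYP-D3(BJ)/def2-SVP, ωB97M-V/def2-TZVP//B3LYP-D3(BJ)/def2-SVP raises the barrier, counted from the minimum at the reactant end of the path, by 5.8 kcal/mol, both in electronic energy in the gas phase.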